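`FC(F)(F)[C:9]1=[C:1](c2ccccc2Cl)[CH2:7][C:8](=[O:3])[CH2:6]1`

The bonds to name are C7-C8 and C6-C8 in the step `FC(F)(F)[C:9]1=[C:1](c2ccccc2Cl)[CH2:7][C:8](=[O:3])[CH2:6]1>>[O+:3]#[C-:8].FC(F)(F)[C:9]([C:1](c1ccccc1Cl)=[CH2:7])=[CH2:6]`. Both break, and the drawing shows no new bond between atoms that were apart. C8 leaves with O3 as `[C-]#[O+]`, and the rest of the molecule becomes `[CH2:7]=[C:1]([C:9](=[CH2:6])C(F)(F)F)c1ccccc1Cl`. The reactant `[O:3]=[C:8]1[CH2:7][C:1](c2ccccc2Cl)=[C:9](C(F)(F)F)[CH2:6]1` holds a ring of five atoms, with a trifluoromethyl group and a chlorophenyl group on its two alkene carbons. Along the ring, C7-C1 rises to a double bond, C9-C6 rises to a double bond, and C1-C9 drops to a single bond, while outside it C8-O3 rises to a triple bond. The step drawn here, read from left to right, is a cheletropic loss of carbon monoxide from a cyclic ketone to a diene.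

How high is the saddle point of this step? Which number deserves the name of barrier, once the kind of energy changes or the zero of the count moves? Unless something else is named, an energy here is an electronic energy at ωB97M-V/def2-TZVP on geometries from B3LYP-D3(BJ)/def2-SVP in the gas phase, and a barrier is counted from the reactant at its lowest located minimum. For the passage to the saddle point, the calculation finds a 56.7 kcal/mol barrier in electronic energy above the reactant at its lowest located minimum at ωB97M-V/def2-TZVP//B3LYP-D3(BJ)/def2-SVP in the gas phase.

Zero-point energy is the vibrational energy that a molecule retains at absolute zero. Its inclusion brings a 54.4 kcal/mol barrier in electronic energy with zero-point energy above the reactant at its lowest located minimum at ωB97M-V/def2-TZVP//B3LYP-D3(BJ)/def2-SVP in the gas phase. Going from electronic energy to electronic energy with zero-point energy at B3LYP-D3(BJ)/def2-SVP in the gas phase lowers the barrier, counted from the reactant at its lowest located minimum, by 2.4 kcal/mol. Enthalpy is the next kind along, and it gives a 54.7 kcal/mol barrier in enthalpy above the reactant at its lowest located minimum at ωB97M-V/def2-TZVP//B3LYP-D3(BJ)/def2-SVP in the gas phase. Going from electronic energy to enthalpy at B3LYP-D3(BJ)/def2-SVP in the gas phase lowers the barrier, counted from the reactant at its lowest located minimum, by 2.1 kcal/mol.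

Free energy comes next, starting from harmonic vibrations, and the same saddle point carries a 54.4 kcal/mol barrier in free energy (harmonic, 1 atm) above the reactant at its lowest located minimum at ωB97M-V/def2-TZVP//B3LYP-D3(BJ)/def2-SVP in the gas phase. Going from electronic energy to free energy (harmonic, 1 atm) at B3LYP-D3(BJ)/def2-SVP in the gas phase lowers the barrier, counted from the reactant at its lowest located minimum, by 2.4 kcal/mol. With the low modes treated separately, the calculation has a 54.3 kcal/mol barrier in free energy (low modes after Grimme, 1 atm) above the reactant at its lowest located minimum at ωB97M-V/def2-TZVP//B3LYP-D3(BJ)/def2-SVP in the gas phase. Going from electronic energy to free energy (low modes after Grimme, 1 atm) at B3LYP-D3(BJ)/def2-SVP in the gas phase lowers the barrier, counted from the reactant at its lowest located minimum, by 2.4 kcal/mol.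

The standard state is the remaining choice among the kinds of energy. The harmonic treatment then stands at a 54.4 kcal/mol barrier in free energy (harmonic, 1 M) above the reactant at its lowest located minimum at ωB97M-V/def2-TZVP//B3LYP-D3(BJ)/def2-SVP in the gas phase. The treatment of the low modes, on that footing, stands at a 54.3 kcal/mol barrier in free energy (low modes after Grimme, 1 M) above the reactant at its lowest located minimum at ωB97M-V/def2-TZVP//B3LYP-D3(BJ)/def2-SVP in the gas phase.

From where is the count taken? The reactant here is one molecule, and the minimum at the reactant end of the path is a starting point of its own. Counted from there, the step has a 56.7 kcal/mol barrier in electronic energy above the minimum at the reactant end of the path at ωB97M-V/def2-TZVP//B3LYP-D3(BJ)/def2-SVP in the gas phase.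

Where does the step lead? The path has a reaction energy in electronic energy between the minima at the two ends of the path at B3LYP-D3(BJ)/def2-SVP in the gas phase that comes to 29.8 kcal/mol. It also has a reaction energy in electronic energy between the minima at the two ends of the path at ωB97M-V/def2-TZVP//B3LYP-D3(BJ)/def2-SVP in the gas phase that comes to 25.1 kcal/mol.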